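Read as drawn, the reaction `O=[N+]([O-])[C:6](CCCC/[CH:3]=[CH:2]/[CH:5]=[CH2:9])=[CH2:8]>>O=[N+]([O-])[C@@:6]12CCCC[C@H:3]1[CH:2]=[CH:5][CH2:9][CH2:8]2` places a nitro group on C6, the carbon that also carries the methylene end C8 through a double bond. C6 has one further neighbour, a chain of four methylene groups, and that chain ends at C3. C3 is doubly bonded to C2, C2 is singly bonded to C5, and C5 is doubly bonded to the methylene end C9. The four atoms C3, C2, C5 and C9 make up a diene, and C6 and C8 make up an alkene with the nitro group on its inner carbon. Each of C3, C2 and C5 bears one hydrogen, C8 and C9 bear two each, and C6 bears none. Diene and alkene belong to one molecule, joined through the chain, and the step is an intramolecular cycloaddition.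

Between the two methylene ends, C9-C8 forms. At the other end of each unit, C3-C6 forms, and this bond closes the chain into a ring. C5-C2 rises to a double bond. C9-C5 drops to a single bond, C2-C3 drops to a single bond, and C8-C6 drops to a single bond. The product `O=[N+]([O-])[C@:6]12[CH2:8][CH2:9][CH:5]=[CH:2][C@@H:3]1CCCC2` holds two six-membered rings that share the bond between C3 and C6. One ring runs through C3, C2, C5, C9, C8 and C6 and keeps the double bond between C2 and C5; the other ring holds the four methylene groups of the chain. The nitro group stays on C6, which now stands at the ring fusion with C3 and carries no hydrogen. The saddle point of this step has the trans shape.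

Energies are electronic, at B3LYP-D3(BJ)/def2-SVP; the barrier is counted from the minimum at the reactant end of the path; each number in a solvent rests on single points at the gas-phase geometries and is set against the gas phase; 0.5 kcal/mol or less counts as about the same. For this step the calculation gives a barrier of 11.0 kcal/mol in the gas phase. In acetonitrile the conductor-like model lowers the barrier by 1.1 kcal/mol and SMD lowers it by 1.2 kcal/mol. In toluene the conductor-like model lowers the barrier by 0.6 kcal/mol and SMD lowers it by 0.6 kcal/mol. In the conductor-like model the barrier comes out about the same in acetonitrile and in toluene: 0.5 kcal/mol apart. Charges are IAO charges. The labelled atoms are C3, C2, C5 and C9 of the diene and C6 and C8 of the alkene, and the bonds that change at them are C9-C8 and C3-C6, which form, and C5-C2, C9-C5, C2-C3 and C8-C6, whose orders change. At the transition state the labelled atoms bear 0.13 e less charge, signs aside, than at the reactant end of the path. Of every 100 steps computed alike whose labelled atoms bear over 0.10 e less charge, signs aside, at the transition state, acetonitrile in the conductor-like model lowers the barrier in 31, leaves it about the same in 36 and raises it in 33: this step is one of the 31 with the lower barrier; in SMD acetonitrile lowers this step's barrier.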